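Student: What does `COC(=O)C(=[N+]=[N-])C(C)=O` do when it meets `CC#CC(F)F`?

Tutor: Let us write the whole step down and read it from the left: `COC(=O)[C:8](C(C)=O)=[N+:3]=[N-:7].C[C:9]#[C:2]C(F)F>>COC(=O)[C@:8]1(C(C)=O)[N:3]=[N:7][C:9](C)=[C:2]1C(F)F`. The step drawn here, read from left to right, is a 1,3-dipolar cycloaddition of a diazo compound to an alkyne.

Stay with the left side for now, the reactant end of the path. C8 carries the ester group and the acetyl group, and a double bond joins it to N3. N3 is joined in turn to N7, the terminal nitrogen of the diazo unit, by a double bond as well; N3 bears a formal positive charge and N7 a formal negative one. In the alkyne, a triple bond joins C2 and C9. C2 carries the difluoromethyl group and C9 a methyl group.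

Now the right side. C8 is bonded to C2 and N7 to C9, so two bonds form and a five-membered ring closes through C8, N3, N7, C9 and C2. There C8-N3 is a single bond and C2-C9 a double bond. C8 keeps the ester and acetyl groups, C9 keeps its methyl group and C2 its difluoromethyl group, and the formal charges are gone.

Two conventions, then we walk the path. Unless something else is named, an energy here is an electronic energy at B3LYP-D3(BJ)/def2-SVP in the gas phase and a barrier is counted from the complex of the two partners. For the bonds, the bond orders are of Wiberg's kind, in the IAO basis and the charges are IAO charges. Stay with C8, C2, N7 and C9 from here on: those four atoms carry the new bonds.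

Where does the transition state lie? The transition state is reached at 38% of the stretch of the path in which the bonds change. For C8-C2 and N7-C9, the point at 38% of the stretch of the path in which the bonds change has an electronic energy at B3LYP-D3(BJ)/def2-SVP in the gas phase of 26.4 kcal/mol above the complex of the two partners, with 2.27 Å for C8-C2 (bond order 0.29), 2.12 Å for N7-C9 (0.34).

How high is the barrier there? The calculation gives a 26.4 kcal/mol barrier in electronic energy above the complex of the two partners at B3LYP-D3(BJ)/def2-SVP in the gas phase. Beside it stands a 29.3 kcal/mol barrier in electronic energy above the complex of the two partners at ωB97M-V/def2-TZVP//B3LYP-D3(BJ)/def2-SVP in the gas phase.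

How far have the forming bonds come in bond order at the transition state? The two forming bonds have made 30% of their change in bond order at the transition state, on average: by that measure (under 40% early, over 60% late) it is early; where it lies on the way, in per cent of the stretch, is another measure. The path has a single stage.

Next, for C8-C2 and N7-C9, the point at 75% of the stretch of the path in which the bonds change has an electronic energy at B3LYP-D3(BJ)/def2-SVP in the gas phase of 6.1 kcal/mol above the complex of the two partners, with 1.86 Å for C8-C2 (bond order 0.76), 1.72 Å for N7-C9 (0.82). From the point at 75% of that stretch the energy has 35.4 kcal/mol yet to fall to the minimum at the product end of the path. In the calculation the step has a -29.3 kcal/mol reaction energy in electronic energy between the minima at the two ends of the path at B3LYP-D3(BJ)/def2-SVP in the gas phase.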